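`C=C/[CH:3]=[C:2](c1ccc(F)cc1)\[CH:4]=[CH:7]/[CH3:1]>>C=C[CH2:3]/[C:2](c1ccc(F)cc1)=[CH:4]\[CH:7]=[CH2:1]`

`C=C/[CH:3]=[C:2](CC)\[CH:4]=[CH:7]/[CH3:1]>>C=C[CH2:3]/[C:2](CC)=[CH:4]\[CH:7]=[CH2:1]`

The pair shown is made of two reactions of a single class: from left to right as drawn, a [1,5]-sigmatropic hydrogen shift each time.

The one change between the two structures is the group on C2: a 4-fluorophenyl group in the 4-fluorophenyl member, an ethyl group in the ethyl member. On the left-hand side of each reaction stands an open chain of seven carbon atoms with three carbon-carbon double bonds: one between C2 and C3, one between C4 and C7, and one in the vinyl group on C3. C1 is a methyl group at the other end of the chain, and H1 is one of its hydrogens. On the right-hand side, C1 is a methylene end, and C3 is a methylene carbon between the vinyl group and C2. For both members, the right-hand side has the H1-C3 bond, and the H1-C1 bond is gone. C1-C7 and C4-C2 each rise to a double bond, while C7-C4 and C2-C3 each drop to a single bond. On both sides of each reaction, the changed group stands on C2, itself an atom whose bonds change. C2 is next to C3, which bears the new bond to the former H1, and C4 and C7 lie between C2 and C1. The 4-fluorophenyl group is joined to C2 through a ring carbon, with its fluorine on the opposite ring carbon; the ethyl group is joined through its methylene carbon.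

Only the medium changes; the reaction energies stay electronic and at B3LYP-D3(BJ)/def2-SVP; the same structures, those optimised in the gas phase, are used in both media; right-hand side less left-hand side, taken between the reactant and the product, each at its lowest located minimum: that is either member's reaction energy; two reaction energies within 1.0 kcal/mol of each other are too close to call; otherwise the more negative one is named as the lower.

The 4-fluorophenyl member's reaction energy in the gas phase amounts to 5.7 kcal/mol, the ethyl member's to 4.3 kcal/mol; the ethyl member's reaction energy is the lower of the two, by 1.4 kcal/mol.

The 4-fluorophenyl member has a reaction energy of 4.7 kcal/mol in a conductor-like polarizable continuum model of acetonitrile, the ethyl member one of 3.9 kcal/mol, 0.8 kcal/mol from each other: no lower member is named.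

The difference, the ethyl member's reaction energy less the 4-fluorophenyl member's, is itself a reaction energy: that of a formal exchange, the ethyl member's reaction run forwards and the 4-fluorophenyl member's run backwards.

From the gas phase to the conductor-like model of acetonitrile, -1.0 kcal/mol is the shift of the 4-fluorophenyl member's reaction energy and -0.4 kcal/mol that of the ethyl member's; with its sign, the difference is -1.4 kcal/mol before and -0.8 kcal/mol after the change, 0.6 kcal/mol apart.

For this class the count runs over 146 pairs, which draw on 105 reactions: a reaction energy shifts by 0.4 kcal/mol in the median, a difference by 0.3 kcal/mol (sizes only); eight in ten differences change by 0.7 kcal/mol at most; a lower member can be named in the gas phase in 81 pairs: in the conductor-like model of acetonitrile the same member is lower in 62, the other in none, and the call is too close in 19; this pair was itself counted.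

If the pair is a new one of this class, the difference in the gas phase serves as the estimate in the conductor-like model of acetonitrile, to within 0.7 kcal/mol eight times out of ten; the lower member stays the lower in 62 of 81 pairs that can be ranked; single reaction energies are shifted more, but less than twice as much: 0.4 kcal/mol against 0.3 kcal/mol in the median; the accuracy of the continuum model is not what these counts test.

Held against that rule, this pair's difference changes by 0.6 kcal/mol, within the rule's 0.7 kcal/mol; the ethyl member lies lower in the gas phase, while in the conductor-like model of acetonitrile no lower member can be named.

How often such an estimate holds was counted on some computed cases of the class; for further cases it may hold less often.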